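I start with what the forecaster could see. It had the two drawn molecules, the list of bonds that change, the method and the medium. It had no energy, no length and no bond order from any calculation. I put myself in the same position and read the structures.

Partner A is `Cl[C:3]1=[CH:7]C[CH:6]=[CH:9]1`, which bears C3, C6, C7 and C9, and partner B is `[CH2:5]=[C:8](Br)C=O`, which bears C5 and C8. Partner A is a five-membered ring with two double bonds and a chlorine atom on C3. Partner B is an alkene with a methylene end, C5. Its other alkene carbon, C8, carries a bromine atom and the aldehyde group. The whole change is `Cl[C:3]1=[CH:7]C[CH:6]=[CH:9]1.O=C[C:8](Br)=[CH2:5]>>O=C[C@@:8]1(Br)[C@@H:6]2C[C@@H:7]([C:3](Cl)=[CH:9]2)[CH2:5]1`. Two bonds form. C7-C5 closes. C6-C8 closes. Inside the diene, C7-C3 drops to a single bond and C9-C6 drops to a single bond, while C3-C9 rises to a double bond. In the alkene, C5-C8 drops to a single bond. The reacting atoms make a ring of six atoms at the saddle point, and the arrangement is endo, with the aldehyde's carbonyl group s-cis to the C5-C8 double bond. The product is a bridged bicycle.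

Now the forecast, step by step. The forecaster reasoned that the aldehyde group polarises the alkene, and that the methylene end would be the electron-poor end. It expected the bond to that unsubstituted end to be the shorter of the two new contacts at the saddle point. It expected the bond to the carbon with bromine and the aldehyde group to close from a greater distance. The forecaster thought that the chlorine atom would make the diene somewhat less nucleophilic, and that this should add a little to the barrier. It reasoned that the endo arrangement and the dispersion correction would take some height away again. From these it guessed one value for the barrier. The forecaster judged that both new contacts would still be beyond bonding distance, and that the two molecules would be only partly pyramidalised. It therefore expected an early transition state.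

I turn to the calculated geometry, beginning with the bond to the methylene end. The optimised saddle point has C7-C5 measuring 2.00 Å at the transition state. On this length, the forecast of 2.12 Å for C7-C5 came out 0.12 Å too long, which counts as a hit. Then the other contact. The same structure shows C6-C8 measuring 2.77 Å. The forecast of 2.52 Å for C6-C8 came out 0.25 Å too short.

Next question: how far has each bond come? I need a convention here: by bond order is meant the Wiberg bond order in the IAO basis, by charge the IAO charge, at B3LYP-D3(BJ)/def2-SVP. In these terms, C7-C5 has covered 49% of the way to its product bond order at the transition state. For the second contact, C6-C8 has covered 15% of the way to its product bond order. Across both, the two forming bonds have made 32% of their change in bond order on average. As to the place of the saddle point on the path, the blind forecast that the transition state would be early holds: the transition state is early.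

What does it cost to bring the two molecules into this shape? Energies need a convention as well: what follows is electronic energy at B3LYP-D3(BJ)/def2-TZVP on geometries from B3LYP-D3(BJ)/def2-SVP in the gas phase wherever nothing else is named, with each barrier counted from the separated molecules. Bending the diene takes an electronic distortion energy of partner A of 11.9 kcal/mol at B3LYP-D3(BJ)/def2-SVP in the gas phase. Bending the alkene takes an electronic distortion energy of partner B of 10.0 kcal/mol at B3LYP-D3(BJ)/def2-SVP in the gas phase. Set against these stands an electronic interaction energy of -18.9 kcal/mol between the two distorted partners at the transition state at B3LYP-D3(BJ)/def2-SVP in the gas phase.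

How high is the climb, then? With the geometry's own basis the calculation gives a 3.1 kcal/mol barrier in electronic energy above the separated molecules at B3LYP-D3(BJ)/def2-SVP in the gas phase. The step as a whole has a reaction energy in electronic energy between the separate, relaxed molecules of the two sides at B3LYP-D3(BJ)/def2-TZVP//B3LYP-D3(BJ)/def2-SVP in the gas phase that comes to -23.3 kcal/mol. The height that I was after comes out as a 7.5 kcal/mol barrier in electronic energy above the separated molecules at B3LYP-D3(BJ)/def2-TZVP//B3LYP-D3(BJ)/def2-SVP in the gas phase. For that height, the blind forecast of 13.0 kcal/mol for the barrier in electronic energy above the separated molecules at B3LYP-D3(BJ)/def2-TZVP//B3LYP-D3(BJ)/def2-SVP in the gas phase came out 5.5 kcal/mol too high. With the geometries unchanged, a better level, ωB97M-V/def2-TZVP, gives this step a barrier of 10.6 kcal/mol and a reaction energy of -32.3 kcal/mol.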